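A: Which groups sit next to the metal?

B: Here is the step: `[Rh+2:3]<-1<-2<-3<-4(<-[c-]5([c]1(C)[c]2(C)[c]3(C)[c]45C)C)([O:5]C(C(C)(C)C)=[O:6])<-[n:2]1c(n[nH]c2-c1c(=O)n(c(=O)n2)C)-c1[cH:1]ccs1>>[Rh+2:3]<-1<-2<-3<-4<-5(<-[c]6(C)[c]2([c]3([c]4([c-]65C)C)C)C)([c:1]2ccsc2-c2[n:2]1c1-c([nH]n2)nc(=O)n(C)c1=O)<-[O:5]=C(C(C)(C)C)[OH:6]`. The ligands on Rh3 at the start include pentamethylcyclopentadienyl and pivalate. The thiophene carbon beside C1 carries a fused triazine, and its N2 also sits on Rh3. The drawing leaves it out, but at the start C1 is in contact with Rh3.

A: What happens to those atoms?

B: The step is a metalation of an aromatic carbon by rhodium, with the proton passed to a bound carboxylate. As drawn, Rh3-C1 and H1-O6 form, and C1-H1 breaks. Both energies and geometries were produced by OrbMol v2, a neural network potential. The start is the form with one carboxylate arm free, and the cost of getting there from the chelate is left out. The system is a cation with one charge, treated without a counterion.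

A: A blind forecast came first, from a forecaster who saw the drawing, the type of step and a note on the start, and no number. The forecaster took the metal for a cationic, electron-poor centre, kept strongly electrophilic by the weak donor N2. It reasoned that O6, free and pointing towards H1, and C1 already touching the metal made a well organised start, with the main cost lying in stretching C1-H1 as O6 reached for the proton. It counted the acidity of that thiophene bond as a help, and the strain of building a new metallacycle on an aromatic ring as a charge against it. For the whole step it weighed the strong new rhodium-carbon bond against trading a carboxylate-metal bond for a weaker carbonyl contact, and it looked for a mild release of energy. At the saddle point it pictured the proton shared roughly evenly between C1 and O6, with C1 already near bonding to Rh3.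

B: What stands behind the calculated energies?

A: OrbMol v2 aims to copy ωB97M-V/def2-TZVPD, and a small network trained at that level on similar steps corrected the electronic energies.

B: And on what scale do they count?

A: The measure is gas-phase electronic energy, from the first minimum. The step passes through a saddle point 8.4 kcal/mol above the start. The barrier belongs to a single initial conformer. For the barrier the guess stood at 11.0 kcal/mol, 2.6 kcal/mol too high. The second minimum sits 10.4 kcal/mol below the first. The forecast of -4.0 kcal/mol for the end minus the start proved 6.4 kcal/mol too high. That leaves a barrier of 18.8 kcal/mol for the way back. Zero-point energy is not part of the electronic energies, and a hydrogen moves in this step.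

B: What about the atoms that stay on the metal?

A: Rh3-N2 comes to 2.24 Å at the saddle, against 2.17 Å before the step and 2.20 Å after the step. Rh3-O5 moves from 2.06 Å before the step to 2.09 Å in the transition structure and to 2.15 Å after the step. At the transition state the angle N2-Rh3-C1 is 77°, after the step 78°. The angle O5-Rh3-C1 is 97° in the transition structure.

B: And the atoms that trade the proton?

A: The angle C1-H1-O6 is 170° at the transition state. Before the step C1-H1 is 1.08 Å, at the saddle point 1.30 Å. On C1-H1 at the transition state the forecaster gave 1.35 Å, which is 0.05 Å too long. H1-O6 is 1.33 Å in the transition structure and 0.98 Å after the step. Rh3-C1 comes to 2.23 Å in the transition structure, against 2.59 Å before the step and 2.03 Å after the step. On Rh3-C1 at the saddle the forecaster named 2.19 Å, which is 0.04 Å too short.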